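Start with what sits on the reacting atoms in `C/[N+:2]([CH2-:9])=[CH:7]\[C:8](C)=O.C[C:6]#[C:5]Br>>C[N:2]1[CH2:9][C:6](C)=[C:5](Br)[C@H:7]1[C:8](C)=O`. The step drawn here, read from left to right, is a 1,3-dipolar cycloaddition of an azomethine ylide to an alkyne. The ylide `C/[N+:2]([CH2-:9])=[CH:7]\[C:8](C)=O` is a chain of three atoms, C9, N2 and C7. N2 stands in the middle, bears a methyl group and is drawn with a formal plus charge. C9 is a methylene end with two hydrogens, and it is drawn with the formal minus charge. C7 is tied to N2 by a double bond and bears one hydrogen and an acetyl group, whose carbonyl carbon is C8. The alkyne `C[C:6]#[C:5]Br` has one group at each end of its triple bond: a methyl group on C6 and a bromine on C5. The labels tell which end meets which. C7, the carbon with the acetyl group, joins C5, the carbon with the bromine, in a new bond, C7-C5. C9, the methylene end, joins C6, the carbon with the methyl group, in a new bond, C9-C6. Two bonds form, and C5-C6 drops from a triple to a double bond. The product `C[N:2]1[CH2:9][C:6](C)=[C:5](Br)[C@H:7]1[C:8](C)=O` has a new five-membered ring containing one nitrogen, and its nitrogen is neutral, with three single bonds. The ring double bond carries the bromine on C5 and the methyl group on C6, and C7 is now a stereocentre that bears the acetyl group and one hydrogen.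

Counted from the separated molecules: electronic energies, gas phase, geometries from B3LYP-D3(BJ)/def2-SVP throughout. Between B3LYP-D3(BJ)/def2-SVP and ωB97M-V/def2-TZVP this step's barrier moves by +3.3 kcal/mol: from 2.8 kcal/mol to 6.1 kcal/mol. The 49 steps of its class computed alike show +2.6 kcal/mol in the median for that change, eight of ten between +2.2 kcal/mol and +3.4 kcal/mol: this step lies inside that span. A next step of this class computed alike: its barrier at B3LYP-D3(BJ)/def2-SVP plus the class's median, give or take 0.8 kcal/mol, is what to expect at ωB97M-V/def2-TZVP: it held in eight of ten or more of these steps. Tried on this step: 5.4 kcal/mol expected, 6.1 kcal/mol found at ωB97M-V/def2-TZVP: off by 0.7 kcal/mol, inside the allowance.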